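The bonds to be made and broken are read from the labelled reaction `CC[C:6]1=[C:1](C(C)(C)C)[O:2][C:10](=[O:9])[C:4]1=[O:3]>>CC[C:6]([C:1](C(C)(C)C)=[O:2])=[C:4]=[O:3].[C-:10]#[O+:9]`: O2-C10 and C10-C4 break, and no new bond joins two atoms that were apart. As drawn, from left to right, this step is a loss of carbon monoxide from a furan-2,3-dione to an alpha-oxoketene. The reactant is a five-membered ring of C6, C1, O2, C10 and C4. C6 and C1 share the carbon-carbon double bond of the ring; C6 carries an ethyl group and C1 a tert-butyl group. O2 is the ring oxygen, bonded to C1 and C10. C10 is a carbonyl carbon with O9 as its oxygen, and C4, bonded to C10 and C6, is a second carbonyl carbon with O3 as its oxygen. Two molecules stand on the product side. One is carbon monoxide, in which C10 is bonded to O9 alone by a triple bond, with a formal negative charge on C10 and a formal positive charge on O9. The other is an open chain. In it, O2-C1 rises to a double bond, and C1 is a ketone carbon bearing the tert-butyl group. C6-C1 drops to a single bond. C4-C6 rises to a double bond, and C4 is the central carbon of the ketene unit, with a double bond to each of its two neighbours. The energies are electronic, in the gas phase; a reaction energy is the difference between the separate, relaxed molecules of the two sides; the geometries come from B3LYP-D3(BJ)/def2-SVP and stay the same at both levels. For this step the calculation gives a reaction energy of 21.8 kcal/mol at B3LYP-D3(BJ)/def2-SVP and of 15.7 kcal/mol at ωB97M-V/def2-TZVP; that is a shift of -6.1 kcal/mol. Within the class, over 350 counted steps, the median shift is -8.0 kcal/mol and eight of ten fall between -8.7 kcal/mol and -6.3 kcal/mol; this step, one of those counted, lies over that span. With a further step of this class in hand, take 8.0 kcal/mol off the value at B3LYP-D3(BJ)/def2-SVP, and the result estimates its reaction energy at ωB97M-V/def2-TZVP, give or take 1.7 kcal/mol, as far as that span reaches from the median; that margin is on the change of level alone. Applied to this step, the rule turns 21.8 kcal/mol into 13.8 kcal/mol (less 8.0 kcal/mol), against 15.7 kcal/mol at ωB97M-V/def2-TZVP, 1.9 kcal/mol away, outside the margin.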